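`O=C1N[CH2:8][CH2:6][NH:3]1`

Two methylene groups, C6 and C8, are bonded to each other in the reactant `O=C1N[CH2:8][CH2:6][NH:3]1`, a cyclic urea, and next to C6 stands N3, which carries one hydrogen and is bonded to the carbonyl carbon; the product as drawn is `O=C(N[CH3:8])[NH+:3]=[CH-:6]`. The bonds that change in this step: a carbon-hydrogen bond forms, a carbon-carbon bond breaks, a carbon-hydrogen bond breaks and a carbon-nitrogen single bond becomes a double bond; the members of its class, steps that start from one molecule, drawn from two public data sets and recomputed here, share this pattern. The class takes in which changing bonds share an atom and leaves out all else in a structure; in size the members go up to 10 non-hydrogen atoms. The ring of the reactant has five members: the carbonyl carbon, N3, C6, C8 and a second nitrogen. C6 is bonded to N3, while C8 is bonded to the unlabelled ring nitrogen, which also bears one hydrogen and is joined to the same carbonyl carbon. Each of C6 and C8 carries two hydrogens, and H6 is one of the two on C6. No atom of the reactant carries a formal charge as drawn. In this step H6 passes from C6 to C8: the C6-H6 bond breaks and the C8-H6 bond forms. The C8-C6 bond breaks as well, which opens the five-membered ring, and the C6-N3 bond rises to a double bond. At the saddle point C8, C6 and H6 form a ring of three atoms, and N3 lies outside it. The product is an open-chain molecule in which C8 is a methyl carbon on the former ring nitrogen, C6 bears one hydrogen and a formal negative charge, and N3 bears one hydrogen and a formal positive charge. Both barriers count from the minimum at the reactant end of the path, at B3LYP-D3(BJ)/def2-SVP, with geometries and harmonic frequencies of that level, as an ideal gas at 298.15 K and 1 atm; in this class one molecule passes through the saddle point. From electronic to Gibbs free energy a barrier adds three changes: zero-point energy, thermal enthalpy, and entropy times minus the temperature. -5.1 kcal/mol: that is the correction of this step, whose barrier is 87.2 kcal/mol in electronic energy and 82.1 kcal/mol in free energy. Taken alone the entropy term amounts to -0.8 kcal/mol; with one molecule, translation is kept and rotation nearly so, and what changes is vibration. 89 steps counted for the class: a median correction of -5.5 kcal/mol, four in five between -6.4 kcal/mol and -4.3 kcal/mol; this step's correction lies inside that range. The rule to carry over: electronic barrier less 5.5 kcal/mol gives the barrier in free energy, within 1.2 kcal/mol for at least four in five counted steps. Checked on this step itself: 81.7 kcal/mol from the rule, 82.1 kcal/mol from the calculation, a distance of 0.4 kcal/mol, inside the margin.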